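Drawn out, the acetyl reaction is `CC(=O)[C:3](C)=[N+:1]=[N-:4].C[C:5](C)=[N:9]CC#N>>CC(=O)[C@@:3]1(C)[N:1]=[N:4][N:9](CC#N)[C:5]1(C)C`. The diazo carbon C3 carries a methyl group and an acetyl group, and N4 is the terminal nitrogen of the diazo unit. The imine partner `C[C:5](C)=[N:9]CC#N` has two methyl groups on C5 and a cyanomethyl group on N9. The second reaction is `C[C:3](C#N)=[N+:1]=[N-:4].C[C:5](C)=[N:9]CC#N>>C[C@:3]1(C#N)[N:1]=[N:4][N:9](CC#N)[C:5]1(C)C`. Its imine partner is unchanged, and the one swap is on C3, where a cyano group replaces the acetyl group. Careful with names later: the cyano member means the cyano group on C3, and the cyanomethyl group on N9 stands in both reactions.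

Two new bonds form, C3-C5 and N4-N9, and C3-N1 and C5-N9 each drop to a single bond. The varied group sits directly on C3, an atom that gains a bond, and N4 lies two bonds from C3 through N1.

Open questions for these notes. How high is the barrier with each group on C3? How long are C3-C5 and N4-N9 at each transition state? What charge sits on the reacting atoms? Where does each step end?

One convention for the whole page: unless something else is named, an energy here is an electronic energy at ωB97M-V/def2-TZVP on geometries from B3LYP-D3(BJ)/def2-SVP in the gas phase and a barrier is counted from the separated molecules. The acetyl member has a 24.9 kcal/mol barrier in electronic energy above the separated molecules at ωB97M-V/def2-TZVP//B3LYP-D3(BJ)/def2-SVP in the gas phase for the acetyl member. The cyano member has a 23.9 kcal/mol barrier in electronic energy above the separated molecules at ωB97M-V/def2-TZVP//B3LYP-D3(BJ)/def2-SVP in the gas phase for the cyano member. Set side by side, the barrier in electronic energy above the separated molecules at ωB97M-V/def2-TZVP//B3LYP-D3(BJ)/def2-SVP in the gas phase of the cyano member lies 1.1 kcal/mol below that of the acetyl member.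

Now the two transition states, where the reacting atoms form a ring of five atoms in each. In the acetyl member the group on C3 is s-trans: its oxygen lies on the side of its bond to C3 away from the double bond C3-N1. A note on terms: by bond order is meant the Wiberg bond order in the IAO basis, by charge the IAO charge, at B3LYP-D3(BJ)/def2-SVP.

The swapped group stands on C3. The bond to ask about is C3-C5, then N4-N9, then the charges on C3, C5 and N9. In the calculation, the two members are about the same in the C3-C5 distance, the N4-N9 distance, the charge on C3, the charge on C5 and the charge on N9, all at the transition state. That list leaves out N4, the diazo end of the new N4-N9 bond. The acetyl member carries -0.01 e on N4 at the transition state of the acetyl member, and the cyano member carries 0.01 e on N4 at the transition state of the cyano member. As for the position on the path, the transition state is central in both members.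

Where does each step end? The acetyl reaction closes to `CC(=O)[C@@:3]1(C)[N:1]=[N:4][N:9](CC#N)[C:5]1(C)C` and the cyano reaction to `C[C:5]1(C)[N:9](CC#N)[N:4]=[N:1][C@:3]1(C)C#N`, each with a ring of five atoms: C3, N1, N4, N9 and C5. Comparing the two ends, the reaction energy in electronic energy between the separate, relaxed molecules of the two sides at ωB97M-V/def2-TZVP//B3LYP-D3(BJ)/def2-SVP in the gas phase for the acetyl member, -19.5 kcal/mol, is higher than that for the cyano member, -24.0 kcal/mol.

That leaves the method behind the geometries: the barrier in electronic energy above the separated molecules at B3LYP-D3(BJ)/def2-SVP in the gas phase for the acetyl member, 20.4 kcal/mol, and that for the cyano member, 20.1 kcal/mol, are about the same.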